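Let us stand at the reactant end of the path, where every bond is still as drawn. You have two molecules. One is `Fc1ccccc1[C:9]#[N+:3][O-:2]`, in which the carbon C9 hangs on a fluorophenyl ring, is triply bonded to N3, and N3 carries the oxygen O2; the nitrogen is drawn with a positive formal charge and the oxygen with a negative one. The other is `COC(=O)[C:1]#[C:6]C(F)(F)F`, an alkyne whose carbon C1 bears the methyl ester group and whose carbon C6 bears the trifluoromethyl group. The product is `COC(=O)[c:1]1[c:9](-c2ccccc2F)[n:3][o:2][c:6]1C(F)(F)F`, a ring of five atoms made of C1, C9, N3, O2 and C6.

What has to happen to get there? Read it off the drawings. C9-C1 forms, and O2-C6 forms. Within the ring, the triple bonds of the two reactants end up with less multiple character in the product drawing. At the transition state the reacting atoms form a ring of five atoms.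

That leaves you with questions that no drawing settles. Where on the path does the transition state lie? How far have the two new bonds come when the energy is at its top? How high is that top? And does the path run through in one go or with a pause?

Two conventions, and then we walk. To begin with the bookkeeping, by bond order is meant the Wiberg bond order in the IAO basis. As for the energies, the level is B3LYP-D3(BJ)/def2-SVP in the gas phase and the energies are given in electronic energy, unless something else is named; a barrier is counted from the complex of the two partners.

Start with the overall form of the path: the path has a single stage. So you have a single summit to look for. Where is it? In the calculation, the transition state comes at 29% of the stretch of the path in which the bonds change.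

Now look at the molecule there. Keep your eye on the two gaps, the one between C9 and C1 and the one between O2 and C6. The computed path tells you that at 29% of the stretch of the path in which the bonds change the electronic energy at B3LYP-D3(BJ)/def2-SVP in the gas phase is 12.9 kcal/mol above the complex of the two partners, with C9-C1 at 2.28 Å (bond order 0.23), O2-C6 at 2.13 Å (0.26). Which of the two new bonds has come further at this place? The bond orders give the answer: at the transition state, O2-C6 and C9-C1 are about equally far along. And how does that place the summit between the two ends? Here judged by how far the bond changes have come, the transition state is early.

You now have the height as well. The climb comes out as a 12.9 kcal/mol barrier in electronic energy above the complex of the two partners at B3LYP-D3(BJ)/def2-SVP in the gas phase. A second energy evaluation on the same geometries yields a 13.9 kcal/mol barrier in electronic energy above the complex of the two partners at ωB97M-V/def2-TZVP//B3LYP-D3(BJ)/def2-SVP in the gas phase.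

Walk on past the summit. What do you watch next? The same two distances, the bond orders that go with them, and the sign of the energy relative to the starting complex. Toward the product end, at 74% of the stretch of the path in which the bonds change the electronic energy at B3LYP-D3(BJ)/def2-SVP in the gas phase is 20.8 kcal/mol below the complex of the two partners, with C9-C1 at 1.71 Å (bond order 0.90), O2-C6 at 1.70 Å (0.81).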